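When `OSC1CCCC1` meets `C#CC`, which carbon of the triple bond takes the sulfur?

Start by reading the two molecules with me. The alkyne carries a methyl group at one end of its triple bond and a lone hydrogen at the other. In labelled form it is `C[C:8]#[CH:6]`: C8 bears the methyl group and C6 bears the hydrogen. Its partner, `C1CCC([S:1][OH:3])C1`, is a five-membered carbon ring with S1 attached, and S1 holds O3, which holds H3. What can these two do? Two molecules go in and one comes out, with every atom kept. H3 leaves O3 and lands on one carbon of the triple bond, and S1 bonds to the other carbon, in the same step. The ring stands by, with none of its bonds changing in the drawing.

Here is one way to do it: `C[C:8]#[CH:6].C1CCC([S:1][OH:3])C1>>C[C:8](=[CH2:6])[S@:1](C1CCCC1)=[O:3]`. S1 goes to C8, the carbon with the methyl group, and H3 goes to C6. C8-S1 forms, C6-H3 forms and O3-H3 breaks. This is the sulfur at more substituted carbon path, and its product is `C=C(C)[S@@](=O)C1CCCC1`.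

Here is the other way: `C[C:8]#[CH:6].C1CCC([S:1][OH:3])C1>>C/[CH:8]=[CH:6]/[S@:1](C1CCCC1)=[O:3]`. The two carbons swap their roles. C6-S1 forms, C8-H3 forms and O3-H3 breaks again. This is the sulfur at less substituted carbon path, and its product is `C/[CH:8]=[CH:6]/[S@@:1](=[O:3])C1CCCC1`. Compare the two drawings. In both, C6-C8 is drawn double and the sulfur-oxygen bond is drawn double. On one side the sulfur shares a carbon with the methyl group; on the other, the sulfur and the methyl group stand on opposite carbons of the double bond.

You need one convention before we follow either path: the bond orders are of Wiberg's kind, in the IAO basis and the charges are IAO charges, at B3LYP-D3(BJ)/def2-SVP. Now two questions are open. How far have the new bonds come at each transition state? And how high is each barrier?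

Take the path that sends sulfur to C8. C8-S1 stands at 44% of its change in bond order at the transition state of the sulfur at more substituted carbon path, and C6-H3 stands at 39% of its change in bond order. Now swap the carbons. C6-S1 stands at 46% of its change in bond order at the transition state of the sulfur at less substituted carbon path, and C8-H3 stands at 36% of its change in bond order.

Next come the energies: the level is ωB97M-V/def2-TZVP//B3LYP-D3(BJ)/def2-SVP in the gas phase, the energies are given in electronic energy and a barrier is counted from the separated molecules, unless something else is named. Set the two paths side by side: going from the sulfur at less substituted carbon path to the sulfur at more substituted carbon path lowers the barrier in electronic energy above the separated molecules at ωB97M-V/def2-TZVP//B3LYP-D3(BJ)/def2-SVP in the gas phase by 3.3 kcal/mol, from 17.0 kcal/mol to 13.7 kcal/mol. And the verdict? The sulfur at more substituted carbon path is favoured over the sulfur at less substituted carbon path, of the paths computed. What about the products themselves? The reaction energy in electronic energy between the separate, relaxed molecules of the two sides at ωB97M-V/def2-TZVP//B3LYP-D3(BJ)/def2-SVP in the gas phase on the sulfur at less substituted carbon path, -30.7 kcal/mol, and that on the sulfur at more substituted carbon path, -30.9 kcal/mol, are about the same.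

What sets the two transition states apart? Begin with what they share: the two paths are about the same in the share of its change in bond order that O3-H3 has made, the charge on O3 and the charge on H3, all at the transition state. Look also at the moving hydrogen on each path. At the transition state of the sulfur at less substituted carbon path, O3-H3 and C8-H3 are about equally far along, and O3-H3 and C6-H3 are about equally far along at the transition state of the sulfur at more substituted carbon path.

Now the charges, one atom at a time. Take the carbon that takes up H3: the calculation has -0.36 e on C6 at the transition state of the sulfur at more substituted carbon path, and beside it -0.16 e on C8 at the transition state of the sulfur at less substituted carbon path. Then the carbon that takes up S1: here you read 0.00 e on C8 at the transition state of the sulfur at more substituted carbon path, and beside it -0.23 e on C6 at the transition state of the sulfur at less substituted carbon path. And the sulfur itself? The charge on S1 at the transition state of the sulfur at less substituted carbon path, 0.60 e, is more positive than that at the transition state of the sulfur at more substituted carbon path, 0.57 e.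

Finally, set the two barriers side by side once again: the barrier in electronic energy above the separated molecules at B3LYP-D3(BJ)/def2-SVP in the gas phase on the sulfur at more substituted carbon path, 7.5 kcal/mol, is lower than that on the sulfur at less substituted carbon path, 11.1 kcal/mol.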